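`C[C:3]1=[C:5](N)O[CH:2]=[N:9]C1`

Which bonds among C2, C3, C5 and N9 have to be made and broken in `C[C:3]1=[C:5](N)O[CH:2]=[N:9]C1>>C[C:3]12C[N:9]1[CH:2]1O[C:5]12N`? What changes in this step is this: a carbon-carbon bond forms, a carbon-nitrogen bond forms, a carbon-carbon double bond becomes a single bond and a carbon-nitrogen double bond becomes a single bond; the class of this step holds steps that start from one molecule, taken from a public data set and computed anew, that share one pattern of such changes with it. Membership goes by the changing bonds and by which of them share an atom, not by what else the molecule bears; the largest member has 9 non-hydrogen atoms.

What is the starting molecule? It is a single six-membered ring that runs through C3, C5, an oxygen, C2, N9 and a methylene carbon back to C3. As drawn, it holds two double bonds, C5-C3 and C2-N9.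

What sits at the reacting atoms? C3 bears the methyl group and the methylene carbon. C5 bears the amino group and the ring oxygen. C2 bears one hydrogen and the ring oxygen, and N9 bears the methylene carbon.

Which atoms become joined? C5-C2 forms across the ring oxygen, and C3-N9 forms across the methylene carbon. C5-C3 drops to a single bond, and C2-N9 drops to a single bond. At the saddle point C2, C3, C5 and N9 make up a ring of four atoms.

What is new in the product? It has three rings. One three-membered ring holds C2, C5 and the oxygen, and another holds C3, N9 and the methylene carbon. A four-membered ring of C2, C5, C3 and N9 shares an edge with each. N9 now has three ring bonds, and C5 carries the amino group on a carbon with four single bonds.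

Geometries from B3LYP-D3(BJ)/def2-SVP; on them electronic energies in the gas phase, barriers from the minimum at the reactant end of the path. Between B3LYP/def2-SVP and B3LYP-D3(BJ)/def2-SVP this step's barrier moves by +0.6 kcal/mol: from 94.2 kcal/mol to 94.8 kcal/mol. Of its class 91 steps are computed alike: for them that move has a median of -0.4 kcal/mol, and eight of ten lie between -1.6 kcal/mol and +0.5 kcal/mol: this step lies over the upper end of that span. In the median the class hardly moves, by -0.4 kcal/mol: what matters is the allowance; what carries over to a next step computed alike is the barrier at B3LYP/def2-SVP plus the class's median, with an allowance of 1.2 kcal/mol, as an estimate of the barrier at B3LYP-D3(BJ)/def2-SVP: the sum lay that near in eight of ten or more of the steps counted. Left as it stands, this step's 94.2 kcal/mol at B3LYP/def2-SVP lies 0.6 kcal/mol from its barrier at B3LYP-D3(BJ)/def2-SVP; with the median added the sum reads 93.8 kcal/mol and misses by 1.0 kcal/mol: within the allowance; here the barrier at B3LYP/def2-SVP taken as it is lies nearer than the sum; the allowance is the greater distance from the median to an end of the span, so a step past the end nearer the median may still lie within it. The 91 steps counted include this step.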